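Read the groups off the drawing, `O=[N+]([O-])c1cccc([C:5](/[CH:9]=[CH:3]\[CH:6]=[CH2:7])=[O:8])c1>>O=[N+]([O-])c1cccc([C:5]2=[CH:9][CH:3]=[CH:6][CH2:7][O:8]2)c1`: the ketone carbon C5 bears the oxygen O8, a benzene ring and a chain of four carbons. That benzene ring carries a nitro group meta to C5, and it is joined to the chain through C5 alone. The formal charges in either structure are those of the nitro group, on its nitrogen and one of its oxygens, and they stand unchanged on both sides. Along the chain, C9 and C3 each carry one hydrogen and share a double bond, drawn cis, with C5 on one side of it and C6 on the other. C6 carries one hydrogen and is double-bonded to C7, a methylene end with two hydrogens. Beyond hydrogen, C9, C3, C6 and C7 bear no substituent.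

As drawn, from left to right, this step is a 6 pi electrocyclic ring closure.

The drawn double bonds C5-O8, C3-C9 and C7-C6 alternate with the single bonds C9-C5 and C6-C3, so O8 and C7 are the two ends of one conjugated chain. Those two ends are joined: C7-O8 forms, and it is the one new sigma bond of the step. Nothing breaks, and no hydrogen moves. C5-O8 drops to a single bond, C3-C9 drops to a single bond, and C7-C6 drops to a single bond. C9-C5 rises to a double bond, and C6-C3 rises to a double bond. The product `O=[N+]([O-])c1cccc([C:5]2=[CH:9][CH:3]=[CH:6][CH2:7][O:8]2)c1` has a new six-membered ring containing O8 as its one heteroatom. In that ring C7 is a methylene carbon bound to O8 and C6, while C5 bears O8, the nitrophenyl group and its double bond to C9.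

Both barriers are electronic energies in the gas phase, counted from the reactant at its lowest located minimum, on geometries from B3LYP-D3(BJ)/def2-SVP. This step's barrier reads 21.4 kcal/mol at B3LYP-D3(BJ)/def2-SVP and 22.4 kcal/mol at ωB97M-V/def2-TZVP, a move by +1.0 kcal/mol. Its class, 171 steps computed alike, has a median of +1.8 kcal/mol for that change, with eight of ten from +1.0 kcal/mol to +3.1 kcal/mol: this step lies at the lower edge of that span. In eight of ten or more of these steps the class's median, added to the barrier at B3LYP-D3(BJ)/def2-SVP, gave the barrier at ωB97M-V/def2-TZVP to within 1.3 kcal/mol: on a next step of the class computed alike allow for that much. For this step the sum is 23.2 kcal/mol and the barrier at ωB97M-V/def2-TZVP 22.4 kcal/mol: 0.8 kcal/mol apart, within the allowance.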